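How close do the two ends of this cation come at the top of the path? The step is drawn as `CC/[CH:2]=[CH:7]/[C+](C(F)(F)F)[CH:1]=[CH2:5]>>CC[C@H:2]1[CH2:5][CH+:1]C(C(F)(F)F)=[CH:7]1`.

The step drawn here, read from left to right, is a 4 pi electrocyclic ring closure of a pentadienyl cation.

What has to change? On the left stands an open chain of five carbons: C2, C7, an unlabelled central carbon, C1 and C5. The formal positive charge is drawn on that central carbon, which also carries the trifluoromethyl group. C5 is a methylene end, and C2 carries an ethyl group and one hydrogen. On the right the two chain ends are joined: C5-C2 forms, and a ring closes. The product holds a five-membered ring, and C2 is a stereocentre in it.

Which bonds give way to allow this? C5-C1 drops to a single bond. C7-C2 drops to a single bond. The one double bond of the product runs from C7 to the carbon with the trifluoromethyl group, and the positive charge is now drawn on C1.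

Now the opening question. The saddle point, with a single imaginary frequency of 238i cm-1, has a C5-C2 distance of 2.19 Å at the transition state. The finished ring has a C5-C2 distance of 1.54 Å at the product end of the path.

How much bonding stands behind that distance? In what comes next, the bond orders are of Wiberg's kind, in the IAO basis and the charges are IAO charges, at B3LYP-D3(BJ)/def2-SVP. The new link shows a bond order of 0.38 for C5-C2 at the transition state, and C5-C2 has made 33% of its change in bond order.

And what remains of the two bonds drawn double on the left? The saddle point has a bond order of 1.48 for C5-C1 and a bond order of 1.32 for C7-C2.

Do the two atoms that must join carry the positive charge drawn on the chain? The reactant has C5 with a charge of -0.14 e at the reactant end of the path and C2 with a charge of 0.08 e. The saddle point has C5 with a charge of -0.19 e at the transition state and C2 with a charge of 0.02 e.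

Where on the path does this structure lie? The saddle point is early, and the path has a single stage.

How high is the climb, and where does the step end? For the energies, barriers are counted from the minimum at the reactant end of the path; unless something else is named they are given in electronic energy, in the gas phase, at ωB97M-V/def2-TZVP//B3LYP-D3(BJ)/def2-SVP. The cation has to cross a barrier of 4.7 kcal/mol in electronic energy above the minimum at the reactant end of the path at ωB97M-V/def2-TZVP//B3LYP-D3(BJ)/def2-SVP in the gas phase. The path ends with a -17.8 kcal/mol reaction energy in electronic energy between the minima at the two ends of the path at ωB97M-V/def2-TZVP//B3LYP-D3(BJ)/def2-SVP in the gas phase.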